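`C/C=C\[NH:2][O:5][CH3:4]`

A: In this step a methyl group passes from oxygen to nitrogen. How large is the correction to its barrier, and what margin do I keep for a further step of its kind?

B: Start with what stands at the reacting atoms: a propenyl group and a hydrogen on N2, and the methyl carbon C4 on O5, as drawn in `C/C=C\[NH:2][O:5][CH3:4]>>C/C=C\[N@@H+:2]([O-:5])[CH3:4]`. The steps classed with this one are steps that start from one molecule, taken from two public data sets and computed anew; they share one pattern of bonds with it: a carbon-nitrogen bond forms and a carbon-oxygen bond breaks. For the class it counts which bonds change and which of them share an atom, nothing else in the molecule; no member has more than 10 non-hydrogen atoms.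

The reactant is an uncharged open chain of six non-hydrogen atoms. The double bond of the propenyl group is drawn with its methyl end and N2 on the same side, and one of its alkene carbons carries N2 directly. N2 has three neighbours: that alkene carbon, a hydrogen and O5. O5 has two neighbours, N2 and C4, and C4 carries three hydrogens. C4 stands one atom away from N2, across O5. Two bonds change, and they share C4: C4-N2 forms and C4-O5 breaks. In the product, the methyl group sits on N2, which now has four different neighbours and bears a formal plus charge; O5 is bonded to N2 alone and bears a formal minus charge.

The two barriers told here count from the minimum at the reactant end of the path; in this class one molecule passes through the saddle point; all at B3LYP-D3(BJ)/def2-SVP in the gas phase, the geometries and harmonic frequencies too. To the electronic barrier is added the change in zero-point energy, the energy that a molecule's vibrations keep even at absolute zero. This step has an electronic barrier of 76.0 kcal/mol; with zero-point energy it stands at 74.2 kcal/mol: a correction of -1.8 kcal/mol. -1.9 kcal/mol is the median correction over 111 of the class's steps, and -2.2 kcal/mol to -1.4 kcal/mol holds four in five of them; the step told here lies inside that range. For a further step of the class: its electronic barrier less 1.9 kcal/mol, margin 0.5 kcal/mol: enough in at least four of five counted steps. Applied here the rule yields 74.1 kcal/mol, the calculation 74.2 kcal/mol; that leaves 0.1 kcal/mol, which is inside the margin.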